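`C[C:7](C)=[CH2:8].Clc1ccc([C:6](=[O:2])[O:10][OH:5])cc1>>C[C:7]1(C)[CH2:8][O:5]1.Clc1ccc([C:6]([OH:2])=[O:10])cc1`

`C[C:7](Br)=[CH2:8].Clc1ccc([C:6](=[O:2])[O:10][OH:5])cc1>>C[C@:7]1(Br)[CH2:8][O:5]1.Clc1ccc([C:6]([OH:2])=[O:10])cc1`

Each of the two reactions drawn here, read from left to right, is an epoxidation of an alkene by a peracid (the Prilezhaev reaction).

The methyl member and the bromo member share one oxidant, a peracid built on a benzene ring with a chlorine atom para to the carbonyl carbon C6. This carbon carries the carbonyl oxygen O2 and the peroxy oxygen O10; O10 is joined to O5, and O5 holds the hydrogen H5. Each member also has an alkene with a double bond between C7 and C8, where C8 is a methylene end.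

The bond changes as drawn are common to the two reactions. The bond C8-O5 forms, and C7-O5 forms. The bond O5-O10 breaks, and O5-H5 breaks, while H5-O2 forms. The bond C8-C7 drops to a single bond, C6-O2 drops to a single bond, and O10-C6 rises to a double bond.

The one changed group stands on C7, an atom that receives a new bond to O5. In the methyl member C7 bears two methyl groups; in the bromo member it bears one methyl group and one bromine atom. The varied group is therefore attached directly to a reacting atom.

Each alkene becomes an epoxide, a three-membered ring of two carbons and one oxygen. The ring of the methyl member carries two methyl groups on C7, and that of the bromo member carries methyl and bromine on C7, drawn with one configuration at that centre. The peracid becomes para-chlorobenzoic acid in each reaction, with the former H5 on O2 and a carbonyl oxygen at O10.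

All barriers here are electronic energies from one level, B3LYP-D3(BJ)/def2-SVP; both members' barriers are counted from the separated molecules; gaps of 1.0 kcal/mol or less are left uncalled; no structure is optimised anew in the solvent model: the geometries are the gas-phase ones.

The barriers in the gas phase are 9.5 kcal/mol for the methyl member and 13.9 kcal/mol for the bromo member; the gap is 4.4 kcal/mol, and the lower barrier is the methyl member's.

The methyl member's barrier stands at 7.0 kcal/mol and the bromo member's at 11.6 kcal/mol in a conductor-like polarizable continuum model of acetonitrile, a gap of 4.6 kcal/mol with the methyl member as the lower.

With the change of medium the methyl member's barrier moves by -2.5 kcal/mol and the bromo member's by -2.3 kcal/mol; taken as the bromo member's barrier less the methyl member's, the gap is +4.4 kcal/mol in the gas phase and +4.6 kcal/mol in the conductor-like model of acetonitrile, a move of 0.2 kcal/mol.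

Taking the counted pairs of the class together, 539 pairs of 397 reactions, a gap moves by 0.5 kcal/mol in the median where a barrier moves by 1.7 kcal/mol (sizes alone), and by 1.3 kcal/mol or less in eight pairs of ten; of the 380 pairs whose gap is called in the gas phase, the order is kept in the conductor-like model of acetonitrile by 320, turned round by 3 and too close to call for 57; this pair is among those counted.

Where a further pair of the class comes in, the gap in the conductor-like model of acetonitrile is usually found within 1.3 kcal/mol of the gap in the gas phase; the barriers themselves move at least twice as far: 1.7 kcal/mol in the median against 0.5 kcal/mol; these numbers leave aside how near the continuum model comes to the truth.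

Here the gap moves by 0.2 kcal/mol and so lies within the 1.3 kcal/mol that eight of ten keep; the order of the two holds, with the methyl member the lower in the gas phase as in the conductor-like model of acetonitrile.

How often such an estimate holds was counted on some computed cases of the class; for further cases it may hold less often.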